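The forecaster's first thought on seeing the structures was that two atoms should meet: `C(n1c2c(c(c1C)C)CC(F)(F)CC2)[C@H]1CC[C@@H](CC1)[C:8](=O)[O-:6].C[CH2:7][Br:1]>>C1C[C@H](Cn2c(c(c3CC(F)(CCc23)F)C)C)CC[C@H]1[C:8]([O:6][CH2:7]C)=O.[Br-:1]`. The change drawn is a substitution of halide by a carboxylate.

What can you read off the drawing yourself? O6 bears the negative charge of the carboxylate, C8 is the carboxylate carbon, and C7 is the methylene carbon of the bromoethane, bonded to Br1. The O6-C7 bond forms and the C7-Br1 bond breaks. Now ask yourself what you would guess from that alone, before any number reaches you.

How would somebody reason with only these structures? The forecaster reasoned that O6 would attack C7 from the back. It assumed that the remote rings would be too far away to matter. It judged that the gem-difluoro group should have only a faint inductive effect at that distance. The forecaster concluded that the carboxylate should behave like an ordinary alkyl carboxylate, a delocalized nucleophile.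

And the barrier? The forecaster pictured the anion bound to the hydrogens of the bromoethane by weak contacts, and it thought that this stabilized well would weigh on the barrier. It expected a delocalized oxygen anion to be less reactive than a localized alkoxide. Against that, bromide should be a good leaving group, and the step should be clearly exothermic. The forecaster inferred a somewhat early transition state from that. It expected the carbon-bromine bond to be stretched and the forming carbon-oxygen bond to be long.

Now you can turn to the calculation. A neural network potential named OrbMol v2 supplied structures and energies. For the energies, gas-phase electronic energy is meant, counted from the complex of both partners, save where noted.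

How high is the climb? The computation returns a 13.5 kcal/mol barrier, and the blind forecast of 14.0 kcal/mol for the barrier lies 0.5 kcal/mol over the calculated value. The path was traced from a single initial conformer.

What do the bonds look like at the saddle point? For this question, charges and Wiberg bond orders stem from GFN2-xTB. The structure there has an O6-C7 bond order of 0.30 in the transition state, a C7-Br1 bond order of 0.53 and a C8-O6 bond order of 1.40.

Next, take the bond to bromine. Here you find a C7-Br1 distance of 1.99 Å at the start of the path and C7-Br1 at 2.44 Å in the transition structure. The forecast of 2.36 Å for C7-Br1 is 0.08 Å shorter than the calculated value.

And what about the bond to oxygen? The optimised structures carry O6-C7 at 1.46 Å in the path's last minimum and O6-C7 at 2.08 Å at the saddle point. The forecast of 2.03 Å for O6-C7 is 0.05 Å shorter than the calculated value. The potential imitates ωB97M-V in def2-TZVPD.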